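Question: for the fragmentation `C/[C:8]([C:9](=O)[C:2](N)=O)=[CH:7]/[CH3:6]>>C[C:8](=[C:9]=O)[CH:7]=[CH2:6].N[CH:2]=O`, how does the computed barrier depend on the level at which the energy is evaluated?

Answer. Start from the reactant `C/[C:8]([C:9](=O)[C:2](N)=O)=[CH:7]/[CH3:6]` as drawn. C9 is a ketone carbon that sits between the alkene carbon C8 and the amide carbon C2, which carries the amino group and its own oxygen. C8 bears a methyl group and is double-bonded to C7, and C7 carries the methyl carbon C6 with the hydrogen H6. The products are the vinyl ketene `[CH2:6]=[CH:7][C:8](C)=[C:9]=O` and formamide `N[CH:2]=O`. To get there, C6-H6 breaks and C2-H6 forms, so the hydrogen passes from the methyl end to the amide carbon. In the same step C9-C2 breaks. Along the carbon chain, C6-C7 rises to a double bond, C8-C7 drops to a single bond, and C9-C8 rises to a double bond. At the saddle point the reacting atoms form a ring of six atoms: C2, H6, C6, C7, C8 and C9.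

The saddle point and the minima on both sides of it were optimised at B3LYP-D3(BJ)/def2-SVP; every other level is a single point on those geometries. As for the convention, unless something else is named, an energy here is an electronic energy at B3LYP-D3(BJ)/def2-SVP in the gas phase, and a barrier is counted from the minimum at the reactant end of the path.

What does the dispersion term do to the barrier? How does the barrier respond to each of the two levels with the other basis set? How high is it at each level?

The shifts come before the barriers. For the dispersion term, at B3LYP-D3(BJ)/def2-SVP, in electronic energy, the D3(BJ) dispersion term lowers the barrier, counted from the minimum at the reactant end of the path, by 1.3 kcal/mol. For the next level, going from B3LYP-D3(BJ)/def2-SVP to M06-2X/def2-TZVP//B3LYP-D3(BJ)/def2-SVP, in electronic energy in the gas phase, raises the barrier, counted from the minimum at the reactant end of the path, by 4.3 kcal/mol. For the remaining one, going from B3LYP-D3(BJ)/def2-SVP to ωB97M-V/def2-TZVP//B3LYP-D3(BJ)/def2-SVP, in electronic energy in the gas phase, raises the barrier, counted from the minimum at the reactant end of the path, by 4.9 kcal/mol.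

Now the barriers themselves, in the same order of levels: the barrier in electronic energy above the minimum at the reactant end of the path in the gas phase, always with the saddle point and the minima on both sides as optimised at B3LYP-D3(BJ)/def2-SVP, comes to 64.8 kcal/mol at B3LYP-D3(BJ)/def2-SVP, 66.0 kcal/mol at B3LYP/def2-SVP, 69.1 kcal/mol at M06-2X/def2-TZVP and 69.7 kcal/mol at ωB97M-V/def2-TZVP.

What does the step cost between its two end minima? At the geometry's own level the calculation finds a reaction energy of 27.3 kcal/mol in electronic energy between the minima at the two ends of the path at B3LYP-D3(BJ)/def2-SVP in the gas phase. With the dispersion term left out it is a reaction energy of 26.7 kcal/mol in electronic energy between the minima at the two ends of the path at B3LYP/def2-SVP//B3LYP-D3(BJ)/def2-SVP in the gas phase. The next single point yields a reaction energy of 25.5 kcal/mol in electronic energy between the minima at the two ends of the path at M06-2X/def2-TZVP//B3LYP-D3(BJ)/def2-SVP in the gas phase. The remaining one yields a reaction energy of 26.6 kcal/mol in electronic energy between the minima at the two ends of the path at ωB97M-V/def2-TZVP//B3LYP-D3(BJ)/def2-SVP in the gas phase.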